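I look at the drawing first: `O=c1o[cH:6][cH:8][cH:3][cH:5]1.CC(C)(C)[C:9]#[CH:4]>>CC(C)(C)[C:9]1=[CH:4][C@@H:6]2OC(=O)[C@H:5]1[CH:3]=[CH:8]2`. The pyrone ring has six atoms. C5 sits next to the carbonyl carbon of that ring. C6 is bonded to the ring oxygen. On the alkyne, C9 carries the tert-butyl group and C4 carries the hydrogen. Two bonds form, C5-C9 and C6-C4. C5-C3 drops to a single bond. C8-C6 drops to a single bond. C3-C8 rises to a double bond. C4-C9 drops from a triple to a double bond. The step drawn here, read from left to right, is a Diels-Alder reaction of a 2-pyrone with an alkyne.

How high is the barrier of this step? From which point do I count it? How far does the number move when I change the level or the medium?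

I fix my convention now: barriers are counted from the separated molecules; unless something else is named they are given in electronic energy, in the gas phase, at ωB97M-V/def2-TZVP//B3LYP-D3(BJ)/def2-SVP. The calculation finds a barrier in electronic energy above the separated molecules at ωB97M-V/def2-TZVP//B3LYP-D3(BJ)/def2-SVP in the gas phase that comes to 23.7 kcal/mol.

Now the starting point. The two partners also meet in a complex, the minimum at the reactant end of the path. I take that complex as my zero. The same saddle point then carries a barrier in electronic energy above the complex of the two partners at ωB97M-V/def2-TZVP//B3LYP-D3(BJ)/def2-SVP in the gas phase that comes to 29.0 kcal/mol.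

That makes two zeros. How far apart do they lie at the level of the geometries? Counted from the complex of the two partners the barrier in electronic energy at B3LYP-D3(BJ)/def2-SVP in the gas phase is 7.4 kcal/mol higher than counted from the separated molecules. Keep basis-set superposition in mind: with a double-zeta basis, partners that sit close use each other's basis functions, so the complex and the saddle point both come out a few kcal/mol too low relative to the separated molecules.

I move on to the level of theory. What does each one give? Keeping the structures of the saddle point and of the minima on both sides as B3LYP-D3(BJ)/def2-SVP gave them, the barrier in electronic energy above the separated molecules in the gas phase is 19.2 kcal/mol at B3LYP-D3(BJ)/def2-SVP, 18.0 kcal/mol at B3LYP-D3(BJ)/6-31G(d), 22.8 kcal/mol at B3LYP-D3(BJ)/def2-TZVP, 19.6 kcal/mol at PBE0-D3(BJ)/def2-TZVP and 23.7 kcal/mol at ωB97M-V/def2-TZVP. Now I take one shift at a time. Set against B3LYP-D3(BJ)/def2-SVP, B3LYP-D3(BJ)/6-31G(d)//B3LYP-D3(BJ)/def2-SVP lowers the barrier, counted from the separated molecules, by 1.2 kcal/mol, both in electronic energy in the gas phase. Next, set against B3LYP-D3(BJ)/def2-SVP, B3LYP-D3(BJ)/def2-TZVP//B3LYP-D3(BJ)/def2-SVP raises the barrier, counted from the separated molecules, by 3.6 kcal/mol, both in electronic energy in the gas phase. Then, set against B3LYP-D3(BJ)/def2-SVP, PBE0-D3(BJ)/def2-TZVP//B3LYP-D3(BJ)/def2-SVP moves the barrier, counted from the separated molecules, by 0.4 kcal/mol, which counts as about the same, both in electronic energy in the gas phase.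

The medium comes last. I surround the molecules with a continuum and begin with one solvent: going from the gas phase to a conductor-like polarizable continuum model of toluene at B3LYP-D3(BJ)/def2-SVP, in electronic energy, moves the barrier, counted from the separated molecules, by 0.5 kcal/mol, which counts as about the same. I stay with that solvent and switch the model: going from the gas phase to the SMD (solvation model based on density) continuum model of toluene at B3LYP-D3(BJ)/def2-SVP, in electronic energy, moves the barrier, counted from the separated molecules, by 0.8 kcal/mol, which counts as about the same. Now I turn to the other solvent: going from the gas phase to a conductor-like polarizable continuum model of acetonitrile at B3LYP-D3(BJ)/def2-SVP, in electronic energy, moves the barrier, counted from the separated molecules, by 0.9 kcal/mol, which counts as about the same. Once more I switch the model: going from the gas phase to the SMD (solvation model based on density) continuum model of acetonitrile at B3LYP-D3(BJ)/def2-SVP, in electronic energy, moves the barrier, counted from the separated molecules, by 0.7 kcal/mol, which counts as about the same.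

Where does the step lead? The path shows a -29.7 kcal/mol reaction energy in electronic energy between the minima at the two ends of the path at B3LYP-D3(BJ)/def2-SVP in the gas phase. It also shows a -34.1 kcal/mol reaction energy in electronic energy between the minima at the two ends of the path at ωB97M-V/def2-TZVP//B3LYP-D3(BJ)/def2-SVP in the gas phase.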